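How high is the barrier when the fluorophenyl nitrile oxide meets the substrate?

The reaction as drawn is `[C@@H]1(c2cc(c(cc2)Cl)Cc2sc(C[CH:8]=[CH2:9])cn2)O[C@@H]([C@H]([C@H](O)[C@H]1O)O)CO.c1c([C:2]#[N+:4][O-:1])ccc(c1)F>>Clc1c(cc([C@@H]2O[C@@H]([C@@H](O)[C@@H]([C@H]2O)O)CO)cc1)Cc1sc(C[C@H:8]2[O:1][N:4]=[C:2]([CH2:9]2)c2ccc(cc2)F)cn1`. As drawn, the step is a cycloaddition of a nitrile oxide to a terminal alkene.

Which bonds have to form? In the substrate, C8 and C9 are the two carbons of the double bond at the tip of the side chain. In the fluorophenyl nitrile oxide, C2 is triply bonded to N4, and N4 carries O1. On the product side, C9-C2 forms and C8-O1 forms. The carbon-carbon double bond C9-C8 becomes a single bond, and C2-N4 drops to a double bond. N4-O1 is drawn as a single bond on both sides.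

Which ring comes out of this? The product carries a new five-membered ring of three carbons, one nitrogen and one oxygen.

What sits on the reacting atoms? C9 is a terminal methylene carbon. C8 bears a methylene group that links it to a five-membered ring holding sulfur and nitrogen. C2 bears the fluorinated benzene ring. Of the two alkene carbons, the terminal one takes the carbon of the nitrile oxide, and the substituted one takes its oxygen. The chlorinated benzene ring and the six-membered oxygen ring with its hydroxyl groups are drawn alike on both sides. Behind both energies and geometries stands the neural network potential OrbMol v2. The potential was fitted to ωB97M-V/def2-TZVPD. Geometries and energies both include a correction from a small network trained on similar steps at the potential's target DFT level.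

How long are the two new bonds at the saddle point? The computed structure has a C9-C2 separation of 2.20 Å and C8-O1 at 2.28 Å in the transition structure. The closed ring has a C9-C2 length of 1.51 Å at the path's end and C8-O1 at 1.44 Å at the product end.

How far has each bond changed at the saddle point, and is N4-O1 touched at all? In what comes next, GFN2-xTB gave the Wiberg bond orders and the charges. The computation yields a bond order of 0.25 for C9-C2 at the saddle and a bond order of 0.18 for C8-O1. The bonds present in the reactants stand at a bond order of 1.70 for C9-C8, a bond order of 2.06 for C2-N4 and a bond order of 1.39 for N4-O1.

Which partner gives electrons? The substrate has given up electron density at the transition state, and the fluorophenyl nitrile oxide has taken up electron density at the saddle point.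

How high is the climb, then? Throughout, gas-phase electronic energy is meant, counted from the complex of the two partners. For this step the computation yields an 18.3 kcal/mol barrier. The start is one located arrangement of the partners, in one conformer, which need not be the lowest.

Where does the step finish? The new ring comes with a reaction energy of -46.4 kcal/mol between the path's two minima.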